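As drawn, the tert-butyl reactant `CC(C)(C)[C@H]1C[C@@H:9]2[N:7]=[CH:8][C@H:3]1[N:2]=[N:1]2` and the dimethylcarbamoyl reactant `CN(C)C(=O)[C@H]1C[C@@H:9]2[N:7]=[CH:8][C@H:3]1[N:2]=[N:1]2` share one bicyclic skeleton. C3 and C9 are joined by three bridges: the nitrogen pair N2 and N1, the pair C8 and N7, and a saturated two-carbon bridge. The varied group sits on the saturated carbon bonded to C3, and the methylene of that bridge links this carbon to C9. The group stands on no atom that gains or loses a bond; its carbon is next to C3. In the step, written for the tert-butyl member as `CC(C)(C)[C@H]1C[C@H:9]2[N:1]=[N:2][C@@H:3]1[CH:8]=[N:7]2>>CC(C)(C)[C@H]1C[CH:9]=[N:7][CH:8]=[CH:3]1.[N:2]#[N:1]`, C3-N2 and N1-C9 break and dinitrogen leaves. N2-N1 rises to a triple bond, C3-C8 and C9-N7 rise to double bonds, and N7-C8 drops to a single bond. The dimethylcarbamoyl member changes the same bonds.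

The forecaster reasoned that the carbonyl of the dimethylcarbamoyl group would draw density from the carbon skeleton and hold back diene character at C3 and C8. The tert-butyl group was expected to act the other way, as a weak electron donor to the developing diene. Its size was expected to find relief once the ring opened toward the flatter product. The forecaster concluded that the tert-butyl member would have the lower barrier. The forecaster reasoned that the distance of the group from the breaking bonds would limit the gap.

The level is ωB97M-V/def2-TZVP//B3LYP-D3(BJ)/def2-SVP in the gas phase and the energies are given in electronic energy, unless something else is named; a barrier is counted from the reactant at its lowest located minimum. For the ordering of the pair, the blind forecast that the tert-butyl member would have the lower barrier does not hold: the barrier in electronic energy above the reactant at its lowest located minimum at ωB97M-V/def2-TZVP//B3LYP-D3(BJ)/def2-SVP in the gas phase for the dimethylcarbamoyl member, 10.7 kcal/mol, is lower than that for the tert-butyl member, 12.9 kcal/mol. The blind forecast of 1.2 kcal/mol for the gap by which the tert-butyl member would lie below the other, both barriers taken in electronic energy above the reactant at its lowest located minimum at ωB97M-V/def2-TZVP//B3LYP-D3(BJ)/def2-SVP in the gas phase, came out 3.4 kcal/mol too large. With the group changed from tert-butyl to dimethylcarbamoyl, the barrier in electronic energy above the reactant at its lowest located minimum at ωB97M-V/def2-TZVP//B3LYP-D3(BJ)/def2-SVP in the gas phase of the dimethylcarbamoyl member lies 2.2 kcal/mol below that of the tert-butyl member.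

The transition states come next. Bond orders are Wiberg bond orders in the IAO basis, at B3LYP-D3(BJ)/def2-SVP. C3 is bonded to the carbon bearing the group, and a methylene stands between that carbon and C9. The bonds to ask about are then C3-N2 and N1-C9, in this order. In the tert-butyl member, C3-N2 and N1-C9 are about equally far along at the transition state of the tert-butyl member. Across the pair, the two members are about the same in the mean share of their change in bond order that the two breaking bonds have made, the share of its change in bond order that C3-N2 has made, the share of its change in bond order that N1-C9 has made and the synchronicity, all at the transition state.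

The remaining question is where the step ends. Each member leaves dinitrogen and a six-membered ring, `CC(C)(C)[C@@H]1[CH:3]=[CH:8][N:7]=[CH:9]C1` for tert-butyl and `CN(C)C(=O)[C@@H]1[CH:3]=[CH:8][N:7]=[CH:9]C1` for dimethylcarbamoyl, with C3-C8 and C9-N7 drawn as double bonds. The reaction energy in electronic energy between the separate, relaxed molecules of the two sides at ωB97M-V/def2-TZVP//B3LYP-D3(BJ)/def2-SVP in the gas phase for the dimethylcarbamoyl member, -35.3 kcal/mol, is lower than that for the tert-butyl member, -34.1 kcal/mol. Alongside the two barriers already given, the barrier in electronic energy above the reactant at its lowest located minimum at B3LYP-D3(BJ)/def2-SVP in the gas phase for the dimethylcarbamoyl member, 7.4 kcal/mol, is lower than that for the tert-butyl member, 9.3 kcal/mol.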